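A forecaster had the drawing to go on, plus the bonds that change, the level and the medium; no computed number reached it. The drawing is this: `C[CH:1]=[N+:7]=[N-:3].C1COC([C:8]#[CH:9])O1>>C[C@@H:1]1[N:7]=[N:3][CH:9]=[C:8]1C1OCCO1`.

The step drawn here, read from left to right, is a 1,3-dipolar cycloaddition of a diazo compound to an alkyne.

Partner A is `C[CH:1]=[N+:7]=[N-:3]`, which bears C1, N3 and N7, and partner B is `[CH:9]#[C:8]C1OCCO1`, which bears C8 and C9.

Read as a synthetic chemist reads a scheme, the drawing is plain enough. C1 carries a methyl group and a hydrogen, and it is bonded to N7, which is bonded to N3. C8 carries the five-membered ring with two oxygens, and C9 carries a hydrogen. Two bonds form, C1-C8 and N3-C9, and a new five-membered ring closes through C1, N7, N3, C9 and C8. C1-N7 drops to a single bond, and C8-C9 drops from a triple to a double bond.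

The forecaster reasoned that C1 would be the nucleophilic end of the diazo group, and that the methyl group on it would strengthen that role. It reasoned that the two oxygens of the ring on C8 would polarize the alkyne and make C8 the natural site of attack, which is probably mistaken, since their pull would tend to direct attack to the terminal carbon, C9. The forecaster expected the carbon-carbon bond to be the shorter of the two new bonds at the transition state because of the polarization it had assumed. The forecaster argued that a reactive diazo partner and an alkyne able to accept it would keep the climb from the complex low. The forecaster also reasoned that the step would release a great deal of energy, with two pi bonds giving way to two sigma bonds. An early saddle point should come of that, with the forming bonds long.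

Now to the calculation. The saddle point carries a single imaginary frequency of 421i cm-1, and along the path the bonds change in one stage.

In the optimised structure the carbon-carbon contact stands at C1-C8 at 2.26 Å at the transition state. The forecast of 2.22 Å for C1-C8 proved 0.04 Å too short, which counts as a hit.

The nitrogen-carbon contact comes next, with N3-C9 at 2.36 Å. The forecast of 2.50 Å for N3-C9 proved 0.14 Å too long, which counts as a hit.

The finished ring has C1-C8 at 1.50 Å at the product end of the path and N3-C9 at 1.43 Å.

How far have the bonds come at the saddle point? Here by bond order is meant the Wiberg bond order in the IAO basis, by charge the IAO charge, at B3LYP-D3(BJ)/def2-SVP. C1-C8 stands at 28% of its change in bond order at the transition state, and N3-C9 stands at 22% of its change in bond order. On average the two forming bonds stand at 25% of their change in bond order. Among the bonds the partners brought along, the structure shows a bond order of 1.32 for C1-N7, a bond order of 2.58 for C8-C9 and a bond order of 2.29 for N7-N3. The blind forecast that the transition state would be early holds: the saddle point is early.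

Across the gap between the partners, partner A has given up 0.13 e of charge at the transition state, and partner B has taken up 0.13 e of charge at the transition state. For the separate molecules, the gap from the HOMO of partner A to the LUMO of partner B at B3LYP-D3(BJ)/def2-SVP, 6.3 eV, and the gap from the HOMO of partner B to the LUMO of partner A at B3LYP-D3(BJ)/def2-SVP, 6.1 eV, are about the same.

Now the energies. The setting, unless another is named: electronic energy, ωB97M-V/def2-TZVP//B3LYP-D3(BJ)/def2-SVP, the gas phase, with a barrier measured from the complex of the two partners. From one end of the path to the other, the step has a reaction energy of -57.8 kcal/mol at ωB97M-V/def2-TZVP//B3LYP-D3(BJ)/def2-SVP in the gas phase, in electronic energy, between the minima at the two ends of the path.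

For the climb to the saddle point, the calculation gives a barrier of 15.3 kcal/mol at ωB97M-V/def2-TZVP//B3LYP-D3(BJ)/def2-SVP in the gas phase, in electronic energy, above the complex of the two partners. The blind forecast of 13.0 kcal/mol for the barrier in electronic energy above the complex of the two partners at ωB97M-V/def2-TZVP//B3LYP-D3(BJ)/def2-SVP in the gas phase proved 2.3 kcal/mol too low.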